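`C[C:3](O)=[O:8].C[CH2:9][N:6]=O`

Which bonds get made and broken among N6, C3, O8 and C9 in `C[C:3](O)=[O:8].C[CH2:9][N:6]=O>>C[C:3](O)([O:8][CH2:9]C)[N:6]=O`? The class of this step gathers steps that start from two molecules, drawn from a public data set and recomputed at one level, in each of which, as here, a carbon-nitrogen bond forms, a carbon-oxygen bond forms, a carbon-nitrogen bond breaks and a carbon-oxygen double bond becomes a single bond. In the steps of one class the same bonds change and the same ones share an atom; the members have at most 10 non-hydrogen atoms.

On the left stands acetic acid: C3 is its carboxyl carbon, bearing a methyl group and a hydroxyl group and doubly bonded to O8. Beside it stands nitrosoethane: C9 is a methylene carbon bearing a methyl group and singly bonded to N6, and N6 is the nitrogen of the nitroso group, doubly bonded to its own oxygen. Both molecules are neutral as drawn. Two bonds form and one breaks: N6-C3 forms, C9-O8 forms, C9-N6 breaks. C3-O8 drops to a single bond. Each of the four reacting atoms has a share in two of these changes. At the saddle point the reacting atoms form a ring of four atoms, in the sequence C3, N6, C9, O8. New in the product `C[CH2:9][O:8][C:3](C)(O)[N:6]=O`: C3 bears four single bonds, to its methyl group, its hydroxyl group, O8 and N6; O8 is an ether oxygen between C3 and C9; and the nitroso group now stands on C3.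

In this class two molecules meet at the saddle point; level, geometries and harmonic frequencies: B3LYP-D3(BJ)/def2-SVP; ideal gases, 298.15 K, 1 atm each; barriers count from the separated molecules. To the electronic barrier are added the changes in zero-point energy and thermal enthalpy and the entropy term, which is minus the temperature times the change in entropy. This step has an electronic barrier of 56.1 kcal/mol; in free energy it stands at 69.3 kcal/mol: a correction of +13.2 kcal/mol. By itself the entropy term is +13.6 kcal/mol: two molecules that moved freely are one unit at the saddle point, and that motion is now vibration. 120 steps of the class are counted: their median correction is +14.0 kcal/mol, and four of five run from +11.8 kcal/mol to +15.4 kcal/mol; this step's correction lies inside that range. A margin of 2.2 kcal/mol around the electronic barrier plus 14.0 kcal/mol took in at least four in five of these steps: keep it for a further step. 56.1 kcal/mol plus 14.0 kcal/mol makes 70.1 kcal/mol; computed: 69.3 kcal/mol; the gap, 0.8 kcal/mol, lies inside the margin. B3LYP-D3(BJ)/def2-SVP puts this step's electronic barrier too low: on the same geometries ωB97M-V/def2-TZVP gives 64.5 kcal/mol.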